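`C[C:5](O)=[O:9].C=C[CH:7]([NH2:8])[CH3:2]`

Acetic acid has a carbonyl carbon, C5, that bears a methyl group and a hydroxyl group and is double-bonded to O9. In the primary amine, C7 bears a vinyl group, one hydrogen, the methyl carbon C2 and the amino nitrogen N8, and N8 carries H8 and one further hydrogen. The reaction is drawn as `C[C:5](O)=[O:9].C=C[CH:7]([NH2:8])[CH3:2]>>[H]/[N:8]=[CH:7]/C=C.C[C:5](O)([OH:9])[CH3:2]`. A carbon-carbon bond forms, a hydrogen-oxygen bond forms, a carbon-carbon bond breaks, a hydrogen-nitrogen bond breaks, a carbon-nitrogen single bond becomes a double bond and a carbon-oxygen double bond becomes a single bond: this pattern the step shares with the other members of its class, steps that start from two molecules, all from a public data set, all recomputed alike. Of a structure only the changing bonds, and which of them have an atom in common, decide on membership; 10 non-hydrogen atoms is the largest member's size.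

The methyl carbon C2 and the hydrogen H8 are the two atoms that change partners. C2 passes from the amine carbon to the carbonyl carbon: C2-C7 breaks and C5-C2 forms. H8 passes from the nitrogen to the carbonyl oxygen: H8-N8 breaks and O9-H8 forms. On the amine side C7-N8 rises to a double bond, and on the acid side C5-O9 drops to a single bond. At the saddle point the reacting atoms C5, C2, C7, N8, H8 and O9 form a ring of six atoms. The new carbon-nitrogen double bond turns the amine into an imine, with the vinyl group and one hydrogen on C7 and one hydrogen on N8. The new bonds C5-C2 and O9-H8 turn the acid into a geminal diol, with two methyl groups and two hydroxyl groups on C5.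

The geometries come from B3LYP-D3(BJ)/def2-SVP; the barriers, electronic energies in the gas phase, count from the separated molecules. 74.8 kcal/mol at B3LYP/def2-SVP, 67.6 kcal/mol at B3LYP-D3(BJ)/def2-SVP: this step's barrier moves by -7.2 kcal/mol between the two. Of its class 98 steps are computed alike: for them that move has a median of -7.1 kcal/mol, and eight of ten lie between -8.4 kcal/mol and -5.4 kcal/mol: this step lies inside that span. What carries over to a next step computed alike is the barrier at B3LYP/def2-SVP plus the class's median, with an allowance of 1.7 kcal/mol, as an estimate of the barrier at B3LYP-D3(BJ)/def2-SVP: in the class itself that held for eight of ten or more of the steps. Two distances for this step: 7.2 kcal/mol between its barriers at B3LYP/def2-SVP and at B3LYP-D3(BJ)/def2-SVP as they stand, 0.1 kcal/mol once the median is added (67.7 kcal/mol): the latter is within the allowance. This step is itself among the 98 steps counted.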